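Which bonds change in `C[B:4](C)[CH2:6][C:5](C1CC1)=[O:8]>>C[B:4](C)[O:8][C:5](C1CC1)=[CH2:6]`, and what does the calculation say about this step?

B4-O8 has to be made and B4-C6 has to be broken. The step drawn here, read from left to right, is a 1,3-shift of boron from carbon to oxygen in an alpha-boryl ketone. On the reactant side stands a ketone: C5 is double-bonded to O8 and carries a cyclopropyl group and the methylene carbon C6. C6 is bonded to B4, which bears two methyl groups, so boron has three carbon neighbours. The product is an alkene whose terminal methylene carbon is C6. C6-C5 rises to a double bond and C5-O8 drops to a single bond. C5 carries O8 through that single bond, next to its cyclopropyl group, and O8 links C5 to B4. On this side boron has two carbon neighbours, its methyl groups, and one oxygen neighbour.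

Reaction energies are differences between the reactant and the product, each at its lowest located minimum; the comparison is of electronic energies in the gas phase; the geometries come from B3LYP-D3(BJ)/def2-SVP and stay the same at both levels. This step's reaction energy reads -17.8 kcal/mol at M06-2X/def2-TZVP and -15.3 kcal/mol at ωB97M-V/def2-TZVP: the reaction energy shifts by +2.5 kcal/mol. Within the class, over 68 counted steps, the median shift is +2.8 kcal/mol, with eight of ten between +2.5 kcal/mol and +3.6 kcal/mol; this step, one of those counted, lies at the lower end of that span. For a further step in this class, add 2.8 kcal/mol to the value at M06-2X/def2-TZVP, and the result estimates its reaction energy at ωB97M-V/def2-TZVP; the margin is 0.8 kcal/mol, as far as that span reaches from the median; what the margin covers is the shift's spread among the counted steps, not the error of either level. On this step: -17.8 kcal/mol plus 2.8 kcal/mol gives -15.0 kcal/mol, where ωB97M-V/def2-TZVP gives -15.3 kcal/mol, 0.3 kcal/mol away, inside the margin.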